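Start with what sits on the reacting atoms, and read it off the step as drawn: `C[C:3](C)=[O+:8][O-:4].Fc1c(F)c(F)c(C[OH:5])c(F)c1F>>C[C:3](C)([O:8][OH:4])[O:5]Cc1c(F)c(F)c(F)c(F)c1F`. What does C3 carry? Two methyl groups, and beside them a double bond to O8; C3 has no hydrogen atom of its own. O8 bears a formal positive charge and is joined to O4, which bears a formal negative charge and ends the chain. Now the other molecule. O5 carries H5 and a methylene group, and that methylene group stands on a benzene ring with five fluorine atoms, one on each remaining ring carbon. The fluorine atoms sit on the ring alone, with the methylene carbon between the ring and O5. As drawn, from left to right, this step is a gas-phase addition of the O-H bond of a single water or alcohol molecule across a carbonyl oxide.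

Which bonds have to change? Compare the two sides atom by atom. Where does O5 end up? On C3, the carbon with the two methyl groups: C3-O5 forms. Which atom of the chain takes up H5? The end one, O4: O5-H5 breaks and O4-H5 forms. That makes two bonds that form and one that breaks, all in the same step. C3-O8 drops to a single bond, and O8 stays in the middle, joined to C3 and to O4.

What do you see on the right-hand side? C3 now has four single bonds: to its two methyl groups, to O8 and to O5. O4 carries the former H5 at the end of a chain that runs from C3 through O8, and the formal charges of O8 and O4 are gone. O5 has exchanged H5 for C3 and keeps its methylene group. The two methyl groups and the fluorinated ring take part in none of the drawn bond changes. Two molecules have become one, with C3 holding both O5 and O8.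

At B3LYP-D3(BJ)/def2-SVP in the gas phase: electronic energies, counted from the complex of the two partners; a bond's progress is the share made of its change in Wiberg bond order between the path's two ends. This step's barrier is 12.8 kcal/mol and its reaction energy -22.7 kcal/mol. The saddle point has C3-O5 at 2.06 Å (bond order 0.30), O4-H5 at 1.36 Å (bond order 0.34) and O5-H5 at 1.12 Å (bond order 0.55). At the saddle point the three forming and breaking bonds have come 29% of their way on the mean; its class, 79 steps computed alike, has a median of 27%, with eight of ten from 20% to 32%: this step lies inside that span. Halved at the median of their reaction energies, -31.0 kcal/mol, these steps show a median of 23% at the saddle points of the more downhill half and of 29% in the other half: in this class the bonds have come less far at the saddle points of the more downhill steps; this step is of the less downhill half. Beside two other classes computed alike, from the most downhill on, each with its median reaction energy and the median of how far the bonds have come at its saddle points: 54 steps of the kind a [2+2] cycloaddition of a ketene with an alkyne to a cyclobutenone: -40.7 kcal/mol, 36%; this step's own class, 79 steps: -31.0 kcal/mol, 27%; 189 steps of the kind a loss of dihydrogen from a five-membered ring (a 1,4-elimination across the ring): +10.5 kcal/mol, 47%. In this step's class the bonds have come within 7 points of the class's median in eight of ten or more of the steps: so much to allow for on a next step of the class; less far the more downhill that next step is.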